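`C[C:8]#[N+:1][N-:9][C:4](c1cccnc1)=[O:3]`

Student: What changes between the two sides of this step, and what margin should I keep on a further step like it?

Tutor: Start from the drawing, where a methyl group sits on C8 and a pyridine ring, joined through one of its carbons, sits on C4: `C[C:8]#[N+:1][N-:9][C:4](c1cccnc1)=[O:3]>>C[c:8]1[n:1][n:9][c:4](-c2cccnc2)[o:3]1`. As drawn, from left to right, this step is a ring closure of an N-acyl nitrile imine to a 1,3,4-oxadiazole. On the left stands an open chain. C8 is triple-bonded to N1, which bears a formal positive charge; N1 is joined to N9, which bears a formal negative charge; and N9 is joined to C4, the carbonyl carbon, whose double bond runs to O3. On the right stands a neutral five-membered ring of O3, C8, N1, N9 and C4, with the two nitrogens adjacent and the oxygen between the two carbons. The one new bond is C8-O3, which closes that ring. No bond is gone outright; the drawn orders change instead. C4-O3 drops to a single bond. N9-C4 rises to a double bond. C8-N1, triple on the left, drops to a double bond. The formal charges on N1 and N9 are gone on the right. One set of geometries, optimised at B3LYP-D3(BJ)/def2-SVP, serves both levels; each reaction energy is taken between the reactant and the product, each at its lowest located minimum; the energies are electronic, in the gas phase. This step's reaction energy reads -30.9 kcal/mol at B3LYP/def2-SVP and -31.4 kcal/mol at B3LYP-D3(BJ)/def2-SVP; the shift is -0.5 kcal/mol. In this class, with 134 steps counted, the shift has its median at -0.9 kcal/mol; -1.0 kcal/mol to -0.5 kcal/mol holds eight of ten; this step is among those counted and lies at the upper end of that span. With a further step of this class in hand, the reaction energy at B3LYP-D3(BJ)/def2-SVP is estimated as the one at B3LYP/def2-SVP less 0.9 kcal/mol, usually to within 0.4 kcal/mol (how far that span reaches from its median); that margin is on the change of level alone. This step by the rule: -30.9 kcal/mol less 0.9 kcal/mol comes to -31.8 kcal/mol; at B3LYP-D3(BJ)/def2-SVP the calculation gives -31.4 kcal/mol; the difference, 0.4 kcal/mol, is inside the margin.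

How often such an estimate holds was counted on some computed cases of the class; for further cases it may hold less often.

B3LYP-D3(BJ)/def2-SVP puts this step's reaction energy too high: on the same geometries ωB97M-V/def2-TZVP gives -39.5 kcal/mol.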